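`COC[C:9]([C-:4](C(F)(F)F)[N+:2](C)=[CH2:6])=[O:5]>>COC[C:9]1=[C:4](C(F)(F)F)[N:2](C)[CH2:6][O:5]1`

`CCC[C:9]([C-:4](C(F)(F)F)[N+:2](C)=[CH2:6])=[O:5]>>CCC[C:9]1=[C:4](C(F)(F)F)[N:2](C)[CH2:6][O:5]1`

The two reactions drawn here belong to one class: read from left to right, each is a ring closure of an acyl azomethine ylide to a 4-oxazoline.

One link in one chain separates the two drawings, and that chain hangs on C9. The methoxymethyl member has a methylene, an oxygen and a methyl group in a row on that carbon; the propyl member has a methylene, a second methylene and a methyl group, with a methylene in the place of the oxygen. The rest of the two drawings is identical. Each starting molecule is an open-chain ylide. N2 carries the positive charge, a methyl group and a double bond to the methylene carbon C6. C4, bonded to N2, carries the negative charge and the trifluoromethyl group, and it is bonded to the carbonyl carbon C9, whose oxygen is O5. In both reactions C6-O5 forms. C9-O5 drops to a single bond, N2-C6 drops to a single bond, and C4-C9 rises to a double bond. As drawn, no bond breaks. The changed chain sits on C9, an atom that gains and loses no bond, right next to O5, one end of the new bond. Each product is neutral and has a ring of five members. That ring runs O5, C6, N2, C4, C9, with the double bond between C4 and C9; the methyl group stays on N2, the trifluoromethyl group on C4 and the chain on C9.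

A barrier means, for both members, the height above the reactant at its lowest located minimum; both kinds of energy are computed on one set of geometries, optimised at B3LYP-D3(BJ)/def2-SVP, with the harmonic frequencies from there; two barriers that lie 1.0 kcal/mol or less apart count as too close to call; all barriers here come from one level, B3LYP-D3(BJ)/def2-SVP, in the gas phase; a free energy here means 298.15 K and an ideal gas at 1 atm for every molecule.

In electronic energy the barrier is 4.8 kcal/mol for the methoxymethyl member and 3.5 kcal/mol for the propyl member; the gap is 1.3 kcal/mol, and the lower barrier is the propyl member's.

For the methoxymethyl member the barrier in free energy is 4.5 kcal/mol, for the propyl member it is 3.4 kcal/mol; the propyl member's is the lower by 1.1 kcal/mol.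

The methoxymethyl member's barrier moves by -0.3 kcal/mol from electronic energy to free energy, the propyl member's by -0.1 kcal/mol: the gap (the propyl member's barrier less the methoxymethyl member's) goes from -1.3 kcal/mol to -1.1 kcal/mol and so moves by 0.2 kcal/mol.

With 30 pairs of 33 reactions of this class counted, a barrier's move has a median size of 0.4 kcal/mol, a gap's move one of 0.3 kcal/mol, and eight of ten gaps move by no more than 0.4 kcal/mol; the order that is called in electronic energy, in 16 pairs, stands in free energy in 16, is turned round in none and is too close to call in none; this pair is among those counted.

With a further pair of the class in view, the gap in free energy is estimated as the gap in electronic energy, plus or minus 0.4 kcal/mol in eight cases of ten; the barriers themselves move somewhat further: 0.4 kcal/mol in the median against 0.3 kcal/mol, less than twice as far; these numbers leave aside how near the harmonic treatment comes to the truth.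

The gap of this pair moves by 0.2 kcal/mol, which lies within the 0.4 kcal/mol that covers eight cases of ten; and the order stands: the lower barrier is the propyl member's in electronic energy and in free energy.

How often such an estimate holds was counted on some computed cases of the class; for further cases it may hold less often.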